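How far apart do two calculations put the barrier of `C/[N:7]=[CH:8]\O.C=[CH:1][N:4](C)C>>C=[CH:1][N:7](C)[C@H:8](O)[N:4](C)C`, and what do I allow for on a next step of its kind?

Two bonds have to be made here, N4-C8 and C1-N7, and one has to be broken, N4-C1, while C8-N7 drops to a single bond. By its class are meant the steps of two public data sets, computed anew, that share its pattern of bonds formed, broken and changed in order between the same elements.

Now take the two molecules in turn. One partner is an imidic acid. Its carbon, C8, carries one hydrogen and a hydroxyl group and stands in a double bond to N7, and N7 carries a methyl group and no hydrogen. The other partner is an enamine, a vinyl group on a dimethylamino nitrogen. C1 is the inner carbon of that vinyl group: it carries one hydrogen, a double bond to the terminal methylene carbon, and the single bond to N4. N4 carries two methyl groups besides.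

The carbon-carbon double bond of the vinyl group appears on both sides of the reaction, as do the methyl groups and the hydroxyl group, and no hydrogen changes its atom. Every atom in the three structures is drawn without a formal charge. The reacting atoms are C1, N4, C8 and N7, and at the saddle point they form a ring of four atoms, with N4-C8, C1-N7, N4-C1 and C8-N7 as its four sides.

The two molecules give one product, with every atom of both partners in it. The vinyl group now stands on N7, which keeps its methyl group, and C8 is a saturated carbon bearing hydrogen, hydroxyl, N7 and the dimethylamino nitrogen N4. C8 is drawn as a stereocentre.

Geometries from B3LYP-D3(BJ)/def2-SVP; on them electronic energies in the gas phase, barriers from the separated molecules. At M06-2X/def2-TZVP this step's barrier is 54.0 kcal/mol, at ωB97M-V/def2-TZVP 53.6 kcal/mol: a move by -0.4 kcal/mol. Its class, 106 steps computed alike, has a median of -0.8 kcal/mol for that change, with eight of ten from -1.7 kcal/mol to 0.0 kcal/mol: this step lies inside that span. The barrier at M06-2X/def2-TZVP with the class's median added came within 0.9 kcal/mol of the barrier at ωB97M-V/def2-TZVP in eight of ten or more of these steps: allow for as much on a next step of the class. For this step the sum is 53.2 kcal/mol and the barrier at ωB97M-V/def2-TZVP 53.6 kcal/mol: 0.4 kcal/mol apart, within the allowance; without the median added the miss is 0.4 kcal/mol; this step is itself among the 106 steps counted.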